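Student: Looking at `CC(C)(c1ccc(Br)cc1)[C:1]#[CH:2].C[B:7](Cl)[Cl:8]>>CC(C)(c1ccc(Br)cc1)/[C:1](=[CH:2]/[B:7](C)Cl)[Cl:8]`, which bonds change here, and how high is the barrier?

Tutor: Begin with the frontier orbitals, and for those we need names: partner A is `[CH:2]#[C:1]C(C)(C)c1ccc(Br)cc1`, which bears C1 and C2, and partner B is `C[B:7](Cl)[Cl:8]`, which bears B7 and Cl8. Partner A has the HOMO of partner A at -6.6 eV at B3LYP-D3(BJ)/def2-SVP, and partner B has the LUMO of partner B at -1.1 eV at B3LYP-D3(BJ)/def2-SVP. Which pairing of a filled orbital with an empty one has the narrower gap? The gap from the HOMO of partner A to the LUMO of partner B at B3LYP-D3(BJ)/def2-SVP, 5.5 eV, is smaller than the gap from the HOMO of partner B to the LUMO of partner A at B3LYP-D3(BJ)/def2-SVP, 7.8 eV.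

Now read the drawing. C1 and C2 share the triple bond. C2 carries a hydrogen, and C1 carries a carbon with two methyl groups and a bromophenyl ring. B7 carries a methyl group and two chlorines. In the product, C2 is bonded to B7 and C1 to Cl8, and Cl8 has left boron, so two bonds form, one breaks, and C2-C1 is a double bond. As drawn, from left to right, this step is a haloboration of an alkyne, boron and the halogen adding to one side over four centres. Do the new bonds form in the same measure? Which partner gives up electrons? What does bending each partner cost?

Which lengths mark the saddle point? The optimised structure has C2-B7 at 1.67 Å and C1-Cl8 at 2.53 Å and B7-Cl8 at 1.97 Å at the transition state. The reactant side has B7-Cl8 at 1.77 Å at the reactant end of the path.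

To follow the bonds, note that the charges are IAO charges and the bond orders are of Wiberg's kind, in the IAO basis, at B3LYP-D3(BJ)/def2-SVP. How far has each one come? C2-B7 has made 67% of its change in bond order at the transition state, and C1-Cl8 has made 19% of its change in bond order. For the bond that breaks, B7-Cl8 has made 36% of its change in bond order. Placing these side by side, at the transition state, C1-Cl8 is less advanced than C2-B7, and at the transition state, C2-B7 is further along than B7-Cl8. This is a central transition state. And the electrons? In the calculation, partner A has given up 0.37 e of charge at the transition state.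

Now the energies: the level is ωB97M-V/def2-TZVP//B3LYP-D3(BJ)/def2-SVP in the gas phase, the energies are given in electronic energy and a barrier is counted from the separated molecules, unless something else is named. How high is the climb? The calculation gives a 12.0 kcal/mol barrier above the separated molecules, in electronic energy at ωB97M-V/def2-TZVP//B3LYP-D3(BJ)/def2-SVP in the gas phase.

What does the bending cost? The electronic distortion energy of partner A at B3LYP-D3(BJ)/def2-SVP in the gas phase, 19.0 kcal/mol, is smaller than that of partner B, 29.0 kcal/mol. Against that stands an electronic interaction energy of -40.7 kcal/mol between the two distorted partners at the transition state at B3LYP-D3(BJ)/def2-SVP in the gas phase.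

Where does the step end, at `CB(Cl)/C=C(\Cl)C(C)(C)c1ccc(Br)cc1`? It ends with a reaction energy of -17.4 kcal/mol between the separate, relaxed molecules of the two sides, in electronic energy at ωB97M-V/def2-TZVP//B3LYP-D3(BJ)/def2-SVP in the gas phase.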